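`[CH3:7][OH:8].C/[N:6]=[CH:5]/C1CC1`

Which of the bonds H7-C5, H8-N6, H7-C7 and O8-H8 have to be made and which broken in `[CH3:7][OH:8].C/[N:6]=[CH:5]/C1CC1>>[CH2:7]=[O:8].C[NH:6][CH2:5]C1CC1`? The step drawn here, read from left to right, is an uncatalysed transfer of two hydrogens from an alcohol to an imine. H7-C5 and H8-N6 have to be made, and H7-C7 and O8-H8 have to be broken: H7 passes from C7 to C5, and H8 passes from O8 to N6. The alcohol is methanol, with C7 bearing three hydrogens and O8 bearing H8. The imine carries a methyl group on N6, and its carbon C5 bears one hydrogen and a cyclopropyl group. On the product side stand formaldehyde and a secondary amine. C7-O8 rises to a double bond, which leaves C7 with two hydrogens and O8 with none. C5-N6 drops to a single bond; in the amine, N6 bears the former H8 beside its methyl group, and C5 is a methylene group bearing the former H7.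

Electronic energies in the gas phase are used throughout; by reaction energy is meant the difference between the separate, relaxed molecules of the two sides; the two levels differ in how the energy is computed, not in the structures: the geometries are those of B3LYP-D3(BJ)/def2-SVP. From B3LYP-D3(BJ)/def2-SVP to B3LYP-D3(BJ)/def2-TZVP this step's reaction energy goes from 1.9 kcal/mol to 4.5 kcal/mol; the shift is +2.6 kcal/mol. For this class (168 counted steps), the median shift is +2.1 kcal/mol and eight of ten fall between +1.2 kcal/mol and +3.2 kcal/mol; among those counted, this step lies inside that span. With a further step of this class in hand, the reaction energy at B3LYP-D3(BJ)/def2-TZVP is estimated as the one at B3LYP-D3(BJ)/def2-SVP plus 2.1 kcal/mol, usually to within 1.1 kcal/mol, that span's farthest reach from its median; that margin is on the change of level alone. This step by the rule: 1.9 kcal/mol plus 2.1 kcal/mol comes to 4.0 kcal/mol; at B3LYP-D3(BJ)/def2-TZVP the calculation gives 4.5 kcal/mol; the difference, 0.5 kcal/mol, is inside the margin.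

How often such an estimate holds was counted on some computed cases of the class; for further cases it may hold less often.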